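The two reactions share one skeleton. In the diazenyl (trans) member, `[H]/N=N/[C:5](=[N:6]\[H])[CH:9](N)[C:1](N)=O`, and in the methoxy member, `[H]/[N:6]=[C:5](\OC)[CH:9](N)[C:1](N)=O`, a saturated carbon C9 carries an amino group, the carboxamide carbon C1 and the imine carbon C5, which is doubly bonded to N6. The products are `[H]/N=N/[C:5]([NH:6][C:1](N)=O)=[CH:9]/N` and `CO/[C:5]([NH:6][C:1](N)=O)=[CH:9]/N`. Between reactant and product C1-N6 forms and C9-C1 breaks, and the four atoms C1, C9, C5 and N6 make up the ring of the transition state. The one group that varies stands on C5. That atom is a member of the four-atom ring and is bonded to both N6 and C9, while it has no part in the bond that forms or in the bond that breaks.

From the structures the forecaster reasoned that the methoxy group would push electron density through C5 onto N6 and should make that nitrogen a better nucleophile toward C1. It reasoned that the same group would also steady the positive charge expected on C5. The diazenyl group was thought to do the opposite, draining N6 of density. The forecaster thought that this group would help the carbanion-like C9, but it judged that this help would be outweighed by the loss at the attacking nitrogen. The methoxy member was therefore expected to have the lower barrier, by a moderate margin.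

For the energies a convention is needed: what follows is electronic energy at B3LYP-D3/TZVP in the gas phase wherever nothing else is named, with each barrier counted from the reactant as the data set optimised it on its own. The energies are the RGD1 data set's own, at B3LYP-D3/TZVP; the set assigned each saddle point to its reaction with a trained classifier and reports no path followed from any of them at a DFT level; bond orders and charges are ours, at B3LYP-D3(BJ)/def2-SVP on the data set's geometries. The calculation gives the effect of the exchange directly: the barrier in electronic energy at B3LYP-D3/TZVP in the gas phase (above the reactant as the data set optimised it on its own) of the methoxy member lies 5.0 kcal/mol above that of the diazenyl (trans) member. On which member lies below the other: the blind forecast that the methoxy member would have the lower barrier does not hold: the barrier in electronic energy at B3LYP-D3/TZVP in the gas phase (above the reactant as the data set optimised it on its own) for the methoxy member, 68.8 kcal/mol, is higher than that for the diazenyl (trans) member, 63.8 kcal/mol. On the size of the gap: the blind forecast of 3.0 kcal/mol for the gap by which the methoxy member would lie below the other, both barriers taken in electronic energy at B3LYP-D3/TZVP in the gas phase (above the reactant as the data set optimised it on its own), came out 8.0 kcal/mol too large.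

The transition states come next. The varied group is bonded to C5, and C5 is bonded to N6. The bond to ask about at this point is C1-N6, and here the calculation finds that C1-N6 at the transition state of the methoxy member, 1.56 Å, is shorter than that bond at the transition state of the diazenyl (trans) member, 1.61 Å. Before anything is said on how far the bonds have changed, the bond orders are of Wiberg's kind, in the IAO basis, at B3LYP-D3(BJ)/def2-SVP on the data set's geometries. For the breaking bond and the overall measures, the two members are about the same in the C9-C1 distance, the mean share of their change in bond order that the two forming and breaking bonds have made and the synchronicity, all at the transition state. Within one of the two saddle points the two bonds are set against each other: at the transition state of the methoxy member, C9-C1 is less advanced than C1-N6. There remains the energy of the product side, where the new C9-C5 double bond stands next to the varied group: the reaction energy in electronic energy at B3LYP-D3/TZVP in the gas phase (between the molecules of the two sides, each as the data set optimised it on its own) for the diazenyl (trans) member, -10.8 kcal/mol, is lower than that for the methoxy member, 7.3 kcal/mol.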